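`O=[C:4]=[NH:1].C=[C:3]=[CH:9][CH3:7]`

Six atoms make up the ring in which the bonds change at the saddle point: N1, C4, C3, C9, C7 and H7. The two molecules that enter are `O=[C:4]=[NH:1]` and `C=[C:3]=[CH:9][CH3:7]`, and the single product is `C=[C:3]([C:4](=O)[NH2:1])[CH:9]=[CH2:7]`. Read from the drawn structures, the central allene carbon C3 becomes attached to the carbonyl carbon, so that C4-C3 forms. The methyl hydrogen H7 changes its place in the same step: C7-H7 breaks and N1-H7 forms. Around the ring the multiple bonds shift accordingly. C3-C9 drops to a single bond, C9-C7 rises to a double bond, and C4-N1 drops to a single bond. What was an allene with a methyl group ends as a diene that carries a primary amide group on C3.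

The structures say which bonds change; they give no height for the saddle point. How high is the barrier, and how much does that number move when the functional and the basis set are changed? A convention comes before any answer: what follows is electronic energy at B3LYP-D3(BJ)/def2-SVP in the gas phase wherever nothing else is named, with each barrier counted from the separated molecules. For the geometry's own level the calculation gives a barrier of 32.7 kcal/mol in electronic energy above the separated molecules at B3LYP-D3(BJ)/def2-SVP in the gas phase.

The same functional and basis set, now with the dispersion term left out, come next, and here the calculation gives a barrier of 38.0 kcal/mol in electronic energy above the separated molecules at B3LYP/def2-SVP//B3LYP-D3(BJ)/def2-SVP in the gas phase. As the calculation has it, going from B3LYP-D3(BJ)/def2-SVP to B3LYP/def2-SVP//B3LYP-D3(BJ)/def2-SVP, in electronic energy in the gas phase, raises the barrier, counted from the separated molecules, by 5.2 kcal/mol.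

The remaining level changes both the functional and the basis set, and for it the calculation gives a barrier of 41.2 kcal/mol in electronic energy above the separated molecules at M06-2X/def2-TZVP//B3LYP-D3(BJ)/def2-SVP in the gas phase. Set against the geometry's own level, going from B3LYP-D3(BJ)/def2-SVP to M06-2X/def2-TZVP//B3LYP-D3(BJ)/def2-SVP, in electronic energy in the gas phase, raises the barrier, counted from the separated molecules, by 8.4 kcal/mol.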